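The bonds to be made and broken can be read off the atom labels of the drawn reaction: `[O:5]=[CH2:6].[H]/N=[CH:3]\[NH2:4]>>[CH3:6][OH:5].N=[C:3]=[NH:4]`.

The bonds that change in this step: a carbon-hydrogen bond forms, a hydrogen-oxygen bond forms, a carbon-hydrogen bond breaks, a hydrogen-nitrogen bond breaks, a carbon-nitrogen single bond becomes a double bond and a carbon-oxygen double bond becomes a single bond; the members of its class, steps that start from two molecules, drawn from a public data set and recomputed here, share this pattern.

Membership goes by the changing bonds and by which of them share an atom, not by what else the molecules bear; the largest member has 9 non-hydrogen atoms.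

C6-H3 and O5-H4 form, H3-C3 and H4-N4 break, N4-C3 rises to a double bond and C6-O5 drops to a single bond. One molecule is formaldehyde, with O5 doubly bonded to C6 and two hydrogens on C6. The other is formamidine. Its carbon, C3, carries one hydrogen, H3, a single bond to the amino nitrogen N4, and a double bond to a further nitrogen that is unlabelled and bears one hydrogen of its own. N4 bears two hydrogens, H4 and one other. At the saddle point the reacting atoms form a ring of six atoms: C3, H3, C6, O5, H4 and N4. The products are methanol, whose C6 now carries three hydrogens and whose O5 carries the former H4, and the parent carbodiimide, whose C3 bears no hydrogen and stands between two double bonds to nitrogen, with one hydrogen on N4.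

Electronic energies in the gas phase, barriers from the separated molecules; both levels on geometries from B3LYP-D3(BJ)/def2-SVP.

This step's barrier reads 37.1 kcal/mol at B3LYP/def2-SVP and 34.4 kcal/mol at B3LYP-D3(BJ)/def2-SVP, a move by -2.7 kcal/mol.

That move has a median of -4.5 kcal/mol in its class (47 steps computed alike) and runs from -6.1 kcal/mol to -3.6 kcal/mol in eight of ten: this step lies over the upper end of that span.

For a next step of this class computed alike, add the class's median to its barrier at B3LYP/def2-SVP and allow 1.6 kcal/mol either way for the barrier at B3LYP-D3(BJ)/def2-SVP: eight of ten or more of the counted steps lay inside.

With nothing added this step's barriers at B3LYP/def2-SVP and at B3LYP-D3(BJ)/def2-SVP lie 2.7 kcal/mol apart; with the median added the sum reads 32.6 kcal/mol and misses by 1.8 kcal/mol: outside the allowance.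

The 47 steps counted include this step.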